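The structures in `CC[CH:2]=[N+:8]=[N-:4].CN(C)[CH:1]=[CH2:6]>>CC[C@H:2]1[N:8]=[N:4][C@H:1](N(C)C)[CH2:6]1` carry an ethyl group on C2, the carbon end of the diazo unit, and C2 also bears one hydrogen. N8 is the central nitrogen of that unit, with a formal positive charge, and N4 is the terminal nitrogen, with a formal negative charge. In the other molecule a dimethylamino group stands on C1, which bears one hydrogen as well, and C6 is the methylene end of the carbon-carbon double bond. C2, N8 and N4 make a chain of three atoms; C1 and C6 make a pair. The ends of the chain, C2 and N4, can meet the pair in two orientations, and the product as drawn settles which one this is: C2 bonds to the methylene carbon C6, and N4 bonds to C1, the carbon with the dimethylamino group. C1 therefore carries two nitrogens in the product, N4 and the amine nitrogen, while C6 stays a methylene, now linked to both C1 and C2. Going around the product ring one meets C2, N8, N4, C1 and C6, five ring atoms, with the ethyl group on C2 and the dimethylamino group on C1. The two formal charges are gone, N8 and N4 are joined by a double bond, and C2 and C1 are drawn as stereocentres, each with one hydrogen. Two bonds form in the same step, and at the saddle point the reacting atoms form a ring of five atoms.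

Energies are electronic, at B3LYP-D3(BJ)/def2-SVP; the barrier is counted from the complex of the two partners; each number in a solvent rests on single points at the gas-phase geometries and is set against the gas phase; 0.5 kcal/mol or less counts as about the same. For this step the calculation finds a barrier of 18.4 kcal/mol in the gas phase. The conductor-like model lowers the barrier by 0.2 kcal/mol in acetonitrile and lowers it by 0.1 kcal/mol in toluene: both count as about the same as in the gas phase. SMD lowers the barrier by 0.5 kcal/mol in acetonitrile and lowers it by 0.2 kcal/mol in toluene: both count as about the same as in the gas phase. The conductor-like model and SMD lie within 0.5 kcal/mol of each other in the barrier, for each solvent. The charges are IAO charges. The labelled atoms are C2, N8 and N4 of the diazo unit and C1 and C6 of the carbon-carbon double bond: C2-C6 and N4-C1 form, C2-N8 and C6-C1 each drop to a single bond, and N8-N4 is drawn double on both sides. Signs aside, the labelled atoms bear 0.31 e less charge at the transition state than at the reactant end of the path. In every 100 steps computed alike whose labelled atoms bear over 0.10 e less charge, signs aside, at the transition state, acetonitrile in the conductor-like model lowers the barrier in 31, raises it in 32 and leaves it about the same in 37: this step belongs to the 37 with about the same barrier; in SMD acetonitrile leaves this step's barrier about the same.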